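`Cc1nn2c([C:6](C)=[O:1])c(-c3ccc(F)cc3)nc2s1.[RuH2:3]<-1<-2(<-[P](CC[NH:5]2CC[P]1(C)C)(C)C)<-[C-]#[O+]`

Across this step several things stay in place. The fused imidazole and thiadiazole rings keep their methyl group and their fluorophenyl group, the pincer keeps both of its phosphorus donors on Ru3, and Ru3 keeps a second hydride, which carries no label in the drawing. The change is confined to the acetyl group on the imidazole ring and to the hydride that reaches it. The step, written with its atom labels, is this: `Cc1nn2c([C:6](C)=[O:1])c(-c3ccc(F)cc3)nc2s1.[RuH2:3]<-1<-2(<-[P](CC[NH:5]2CC[P]1(C)C)(C)C)<-[C-]#[O+]>>Cc1nn2c([C@@H:6](C)[O-:1])c(-c3ccc(F)cc3)nc2s1.[RuH+:3]<-1<-2(<-[C-]#[O+])<-[P](CC[NH:5]2CC[P]1(C)C)(C)C`.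

The step is the shift of a hydride from a pincer complex of ruthenium to a carbonyl group, as far as the ion pair. Reading the left side, the metal is the first thing to take stock of. The ligands of Ru3 at the start include carbon monoxide and an amine pincer with two dimethylphosphino arms. The same metal carries H3, the hydride that travels, and the pincer nitrogen N5 carries H5. Energies and structures rest on a neural network potential, OrbMol v2. On the other partner, C6 is the carbon of the acetyl group, bonded to O1, to a methyl group and to the imidazole ring. By the drawing, C6-H3 forms, and Ru3-H3 breaks. On the right side C6 carries the former H3, O1 bears the negative charge as an alkoxide, and the metal bears the positive charge.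

The drawing leaves several matters open. Are the two partners apart or already together before the step? How far along its path is H3 at the transition state? Does the metal let go of H3 after the step? What does H5 do while H3 moves? And how much energy does the passage cost?

The first question is settled by the structure before the step. At the start the two drawn molecules form one complex. Bond lengths at the start and the end are left out, as too few were checked. The second question belongs to the saddle point, where H3 lies between its old partner and its new one. At the saddle point C6-H3 reads 1.59 Å, and Ru3-H3 is 1.77 Å in the transition state. The angle Ru3-H3-C6 is 139° in the transition state. The acetyl oxygen and the pincer nitrogen enter the picture at the same point. At the saddle point O1-C6 is 1.26 Å, and Ru3-N5 comes to 2.18 Å at the transition state. Across the gap between the partners, a second contact runs from O1 to H5. O1···H5 stands at 2.01 Å in the transition state, and N5-H5 measures 1.03 Å in the transition state. At the saddle point the angle N5-H5-O1 comes to 140°.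

After the step, the third and fourth questions find their replies. At the end H3 still bridges to Ru3, although the drawing gives no bond. H5 stays on N5, and at the end it holds O1 in an ion pair, and its own move was not followed.

The last question remains, the cost of the passage. OrbMol v2 was fitted to ωB97M-V/def2-TZVPD, and a small network trained at this level on like steps corrected its electronic energies. Zero-point energy is not part of the electronic energies, while a hydrogen moves in this step. The scale is gas-phase electronic energy, from the first minimum. The passage from the start to the saddle point carries an activation barrier of 9.2 kcal/mol. The barrier counts from a single conformer and arrangement of the partners, and a lower one may exist. The end lies 5.9 kcal/mol above the start.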